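On seeing the structures, the forecaster thought of an alkyl group hopping from one terminus of a three-atom unit to the other. The reactant is `CCN(C)C(O)=C(C)C` and the product is `CCC(C)(C)/C(O)=N/C`; with labels the step is `C[N:8]([C:3](O)=[C:9](C)C)[CH2:7]C>>C/[N:8]=[C:3](\O)[C:9](C)(C)[CH2:7]C`. In the reactant the ethyl group hangs on nitrogen through its methylene carbon C7. In the product that same carbon sits on C9, which also carries two methyl groups. Between the two drawings C7-N8 breaks and C9-C7 forms. C9-C3 drops to a single bond, and C3-N8 rises to a double bond. The four reacting atoms N8, C3, C9 and C7 make up a four-membered ring at the transition state.

The forecaster reasoned that the nitrogen lone pair feeds into the neighbouring double bond, so that C9 would carry negative charge and be the natural place for the migrating carbon to land. It reasoned that an amine nitrogen should be a poor leaving group. The forecaster pictured the saturated primary carbon as partly bonded to nitrogen and carbon at once. It argued that a small ring of this kind would have a poor orbital match, so the barrier should be very high by the standard of ordinary pericyclic steps. The forecaster thought the hydroxyl and methyl groups would help the forming bond slightly but add some cost at the quaternary carbon. The product was expected to sit somewhat below the reactant, but the forecaster judged that this would be too small a pull to shift the transition state toward the reactant. It therefore expected two long partial bonds, roughly equally developed, and a central transition state.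

Now to the geometry of the calculation. The saddle point shows C7-N8 at 2.14 Å and C9-C7 at 2.51 Å at the transition state. A word on definitions comes next: charges are IAO charges and bond orders are Wiberg bond orders in the IAO basis, at B3LYP-D3(BJ)/def2-SVP on the data set's geometries. For the two bonds that trade places the calculation gives a bond order of 0.40 for C7-N8 at the transition state and a bond order of 0.35 for C9-C7. The backbone of the ring has a bond order of 1.21 for C9-C3 and a bond order of 1.55 for C3-N8. On how far each has come: C7-N8 stands at 60% of its change in bond order, and C9-C7 stands at 35% of its change in bond order. At the transition state, C7-N8 is further along than C9-C7. As an overall figure, the two forming and breaking bonds have made 47% of their change in bond order on average at the transition state. The charges at the three ring atoms of interest come out as C7 with a charge of -0.12 e, C9 with a charge of -0.18 e and N8 with a charge of -0.30 e.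

What remains is the height of the climb. On the convention for the energies: what follows is electronic energy at B3LYP-D3/TZVP in the gas phase wherever nothing else is named, with each barrier counted from the reactant as the data set optimised it on its own. The RGD1 data set reports no path followed from this saddle point at a DFT level; it assigned the saddle point to this reaction with a trained classifier; the energies, at B3LYP-D3/TZVP, are the set's own, and the bond orders and charges are ours, at B3LYP-D3(BJ)/def2-SVP on the set's geometries. The data set lists this step in the opposite direction: the side told here as the reactant is the one that it lists as the product, and the barrier told here is counted from the data set's own energies of the saddle point and of that side. For the shift of the ethyl group the calculation gives a barrier in electronic energy at B3LYP-D3/TZVP in the gas phase (above the reactant as the data set optimised it on its own) that comes to 75.8 kcal/mol. For the balance of the two sides it gives a -16.0 kcal/mol reaction energy in electronic energy at B3LYP-D3/TZVP in the gas phase (between the molecules of the two sides, each as the data set optimised it on its own). The way back has a 91.8 kcal/mol reverse barrier in electronic energy at B3LYP-D3/TZVP in the gas phase (above the product as the data set optimised it on its own).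

That leaves the verdicts, item by item. On the breaking bond: the blind forecast of 2.10 Å for C7-N8 at the transition state was 0.04 Å too short, which counts as a hit. On the forming bond: the forecast of 2.22 Å for C9-C7 was 0.29 Å too short. On the position of the saddle point: the blind forecast that the transition state would be central holds: the transition state is central. On the barrier: the blind forecast of 49.0 kcal/mol for the barrier in electronic energy at B3LYP-D3/TZVP in the gas phase (above the reactant as the data set optimised it on its own) was 26.8 kcal/mol too low.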